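How does this azide join this alkyne, and how high is the barrier on the way?

Let us take it slowly and begin with the drawing: `N#CC[N:7]=[N+:8]=[N-:4].C[C:2]#[C:1]c1ccco1>>C[c:2]1[n:7](CC#N)[n:8][n:4][c:1]1-c1ccco1`.

Look at the azide. N7 is the nitrogen that carries the side chain, a methylene group with a cyano group on it. N8 is the central nitrogen, with the formal plus charge, and N4 is the terminal nitrogen, with the formal minus charge. Now the alkyne. C2 carries a methyl group. C1 carries a furan ring, joined through the ring carbon next to the ring oxygen. The step drawn here, read from left to right, is a 1,3-dipolar cycloaddition of an azide to an alkyne.

On the right of the arrow, two bonds have formed: N7-C2 and N4-C1. Read the new neighbours off the drawing: C2, with its methyl group, stands beside N7, with its side chain, and C1, with its furan ring, stands beside N4. N8 lies between N7 and N4. The product holds a five-membered ring of three nitrogens and two carbons. C2-C1, drawn as a triple bond on the left, is a ring bond on the right, and N8-N4 is a ring bond there as well.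

That is what the structures tell you. Three things stay open for the calculation: where on the path the transition state lies, what its height is, and how far along it is. We need two conventions for the walk. Unless the sentence names something else, read every energy as electronic energy at B3LYP-D3(BJ)/def2-SVP in the gas phase and every barrier as measured from the complex of the two partners. Also, by bond order is meant the Wiberg bond order in the IAO basis, by charge the IAO charge. The path runs in one stage.

Now follow the path. Look at N7-C2 and N4-C1: at 25% of the stretch of the path in which the bonds change, the electronic energy at B3LYP-D3(BJ)/def2-SVP in the gas phase is 18.5 kcal/mol above the complex of the two partners, with N7-C2 at 2.28 Å (bond order 0.21), N4-C1 at 2.25 Å (0.24).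

Where does the transition state lie?

The transition state comes at 28% of the stretch of the path in which the bonds change.

How high is it?

The climb comes out as a barrier of 18.6 kcal/mol at B3LYP-D3(BJ)/def2-SVP in the gas phase, in electronic energy, above the complex of the two partners, and right beside that comes a barrier of 22.6 kcal/mol at ωB97M-V/def2-TZVP//B3LYP-D3(BJ)/def2-SVP in the gas phase, in electronic energy, above the complex of the two partners.

How far along is it in bond order?

At the transition state the two forming bonds stand, on average, at 21% of their change in bond order; under 40% counts as early and over 60% as late, so it is early; the per cent of the stretch measures something else, the place on the way.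

Then look again at N7-C2 and N4-C1: at 98% of the stretch of the path in which the bonds change, the electronic energy at B3LYP-D3(BJ)/def2-SVP in the gas phase is 49.6 kcal/mol below the complex of the two partners, with N7-C2 at 1.44 Å (bond order 1.15), N4-C1 at 1.42 Å (1.22).

At 98% of that stretch the path is not yet at its end: the energy there lies 19.7 kcal/mol above the minimum at the product end of the path. The step as a whole has a reaction energy of -69.3 kcal/mol at B3LYP-D3(BJ)/def2-SVP in the gas phase, in electronic energy, between the minima at the two ends of the path.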